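The forecaster could see the two drawn structures, the list of bonds that change, the level and the medium; no geometry, no energy and no bond order of the calculation lay before it. The reactant `N/[CH:6]=[C:8](O)\[CH:1]=[CH:3]/O` is an open chain of four carbon atoms, C6, C8, C1 and C3. C6 bears the amino group, and C8 and C3 bear one hydroxy group each. In the product `N[C@@H:6]1[C@@H:3](O)[CH:1]=[C:8]1O` the same four carbons make a four-membered ring. Between the two drawings C3-C6 forms, C8-C6 drops to a single bond, C8-C1 rises to a double bond, and C3-C1 drops to a single bond. No bond breaks.

The forecaster reasoned that the step is a thermal electrocyclic closure in which only the four pi electrons reorganise. It reasoned that the closure gives up conjugation and has to pay for the small ring, so that the product should lie above the reactant. From this the forecaster concluded that the transition state would look like the product and would therefore be late. For the barrier, the forecaster thought that the amino and hydroxy groups should loosen the pi system, and it expected a value below that of an unsubstituted diene. For the new bond, the forecaster judged that its length should be the usual one of closures of this kind with the pi system partly reorganised.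

Now to the picture at the saddle point, where the reacting atoms form a ring of four. For what comes next, charges are IAO charges and bond orders are Wiberg bond orders in the IAO basis, at B3LYP-D3(BJ)/def2-SVP on the data set's geometries. The calculation gives a C3-C6 distance of 2.32 Å at the transition state and a C3-C6 bond order of 0.44. On how much of its change this bond has made: C3-C6 has made 42% of its change in bond order. Around the ring the calculation gives a C8-C6 bond order of 1.25, a C8-C1 bond order of 1.46 and a C3-C1 bond order of 1.32. The two carbons that join appear as C6 with a charge of -0.06 e and C3 with a charge of 0.05 e.

The remaining question is how high the saddle point stands. For the energies, the level is B3LYP-D3/TZVP in the gas phase and the energies are given in electronic energy, unless something else is named; a barrier is counted from the reactant as the data set optimised it on its own. The energies are the RGD1 data set's own, at B3LYP-D3/TZVP; the set assigned the saddle point to this reaction with a trained classifier and reports no path followed from it at a DFT level; bond orders and charges are ours, at B3LYP-D3(BJ)/def2-SVP on the data set's geometries. For the closure the calculation gives a barrier in electronic energy at B3LYP-D3/TZVP in the gas phase (above the reactant as the data set optimised it on its own) that comes to 51.2 kcal/mol. Between the two sides it gives a 9.0 kcal/mol reaction energy in electronic energy at B3LYP-D3/TZVP in the gas phase (between the molecules of the two sides, each as the data set optimised it on its own). For the ring opening, the way back, it gives a reverse barrier in electronic energy at B3LYP-D3/TZVP in the gas phase (above the product as the data set optimised it on its own) that comes to 42.2 kcal/mol.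

The verdicts can now be set down item by item. On the length of the new bond: the blind forecast of 2.12 Å for C3-C6 at the transition state came out 0.20 Å too short. On the position of the transition state: the blind forecast that the transition state would be late does not hold: the transition state is central. On the barrier: the blind forecast of 36.0 kcal/mol for the barrier in electronic energy at B3LYP-D3/TZVP in the gas phase (above the reactant as the data set optimised it on its own) came out 15.2 kcal/mol too low.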